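`[H]/N=[C:9](/C/[C:6](N)=[C:4](/C)N)[NH2:5]>>[H]/N=[C:9]1/C[C@:6]1(N)[C:4](C)(N)[NH2:5]`

As drawn, the open chain carries an amidine group at one end, joined through a methylene carbon to a carbon-carbon double bond whose two carbons each bear an amino group. In the product a three-membered carbon ring has closed and the amidine's amino group sits on the former alkene carbon that bears the methyl group. C6-C9 forms, C4-N5 forms, C9-N5 breaks.

In e, and in the order reactant end of the path, transition state, product end, the labelled atoms bear these IAO charges, at B3LYP-D3(BJ)/def2-SVP: C9 0.28, 0.23, 0.16; N5 -0.50, -0.42, -0.57; C4 0.04, 0.26, 0.25; C6 0.03, -0.01, 0.07.

C4 is the alkene carbon with the methyl group and one amino group, and it ends as a carbon bearing two amino groups. In the calculation, on the way to the transition state C4 has become more positive by 0.22 e: the largest such shift among the labelled atoms.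

Bond by bond, the Wiberg order (IAO basis, at B3LYP-D3(BJ)/def2-SVP) at the reactant end of the path, the transition state, the product end: C6-C9 0.01, 0.69, 0.96; C4-N5 0.00, 0.55, 0.99; C9-N5 1.17, 0.77, 0.00; C6-C4 1.68, 0.99, 0.93.

C6-C9 is the bond that closes the three-membered ring between the inner alkene carbon and the amidine carbon, while C9-N5 ties the migrating amino group to that amidine carbon. By the computed bond orders, among the bonds that form or break the one furthest along at the transition state is C6-C9, which forms, at 72% of its change in bond order; the one least far along is C9-N5, which breaks, at 34%.

The synchronicity at the transition state is 0.82: it is counted only over the bonds that form or break (C6-C9, C4-N5 and C9-N5), not over those that only change their order, and 1 would mean that all of them have gone through the same share of their change in bond order.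

The transition state has a single imaginary frequency of 500i cm-1; of the stretching of the three forming and breaking bonds in that mode C4-N5 makes up the largest share, 75%.

Reactant end of the path, transition state, product end: in that order, the sum of the Wiberg orders of the changing bonds that end at one atom: C4 (C4-N5 and C6-C4): 1.68, 1.54, 1.92, the transition state's the lowest of the three.

With the reacting atoms C9, N5, C4 and C6 set in a ring of four atoms at the transition state, the calculation finds a barrier in electronic energy above the minimum at the reactant end of the path at ωB97M-V/def2-TZVP//B3LYP-D3(BJ)/def2-SVP in the gas phase that comes to 76.7 kcal/mol.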